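Notes to self, starting at the reactant end of the path, where no bond has started to change: `C[c:4]1[n:3][cH:2][cH:9][n:11][n:7]1.CN(C)C(=O)[CH:5]=[CH2:1]>>CN(C)C(=O)[C@@H:5]1[C@@H:9]2[CH:2]=[N:3][C@@:4](C)([N:7]=[N:11]2)[CH2:1]1`. The left side holds two molecules. One is `C[c:4]1[n:3][cH:2][cH:9][n:11][n:7]1`, a six-membered ring of three nitrogens and three carbons. The other is `CN(C)C(=O)[CH:5]=[CH2:1]`, an alkene with a dimethylamide group on one end. As drawn, from left to right, this step is a Diels-Alder reaction of an azine with an alkene.

Walk round the ring by its labels: C4, N3, C2, C9, N11, N7, and back to C4. C4 carries a methyl group and no hydrogen, and both of its ring neighbours, N3 and N7, are nitrogens. C9 carries a hydrogen, and its ring neighbours are N11 and C2, a carbon that also carries a hydrogen. N7 and N11 are bonded to each other, which gives the ring its one nitrogen-nitrogen link, while N3 stands on its own between C4 and C2. Going either way round, C4 and C9 are three bonds apart. Those two carbons are the reacting ring atoms.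

Now the alkene. C1 is the bare methylene end, with two hydrogens and no other group. C5 carries one hydrogen and the dimethylamide group, attached through its carbonyl carbon, and the amide nitrogen carries two methyl groups.

Next, the bonds. C4-C1 forms, tying the methyl-bearing ring carbon to the methylene end. C9-C5 forms, tying the ring carbon with the hydrogen to the alkene carbon with the amide. Nothing breaks outright in this step: every other change is one of bond order. C1-C5 drops to a single bond. In the ring, C4-N7, N11-C9, C4-N3 and C2-C9 each drop to a single bond. N7-N11 rises to a double bond, and N3-C2 rises to a double bond.

The right side is `CN(C)C(=O)[C@@H:5]1[C@@H:9]2[CH:2]=[N:3][C@@:4](C)([N:7]=[N:11]2)[CH2:1]1`. C4 and C9 are now bridgeheads, joined by three bridges of two atoms each: N3 and C2, N7 and N11, C1 and C5. C4 still has its methyl group, C9 its hydrogen, and C5 its dimethylamide group, now on a carbon directly bonded to C9.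

Counted from the complex of the two partners, the energies are electronic, at B3LYP-D3(BJ)/def2-SVP in the gas phase; how far a bond has come is measured by the share made of its change in Wiberg bond order from end to end of the path. 23.7 kcal/mol up to the saddle point, -4.8 kcal/mol from end to end of the path. The saddle point in numbers: C4-C1 2.06 Å (bond order 0.44) and C9-C5 2.15 Å (bond order 0.39). At the saddle point the two forming bonds have come 44% of their way on the mean; its class, 210 steps computed alike, has a median of 42%, with eight of ten from 39% to 44%: this step lies at the upper edge of that span, within a point of its end. Up to a reaction energy of -7.0 kcal/mol, their median, these steps make up the more downhill half, with saddle points at a median of 41%; the other half at 43%: in this class the bonds have come less far at the saddle points of the more downhill steps; this step is of the less downhill half. Three classes computed alike, in the order of their median reaction energies, each with that median and with the median of how far the bonds have come at its saddle points: 149 steps of the kind a 1,3-dipolar cycloaddition of a nitrile imine to an alkyne: -107.9 kcal/mol, 15%; 299 steps of the kind a 1,3-dipolar cycloaddition of a sulfine (a thiocarbonyl oxide) to an alkene: -30.6 kcal/mol, 37%; this step's own class, 210 steps: -7.0 kcal/mol, 42%. A next step of this step's class has 3 points to allow for around the class's median: eight of ten or more of its steps keep within that; less far the more downhill that next step is. With the geometries unchanged, a better level, ωB97M-V/def2-TZVP, gives this step a reaction energy of -11.2 kcal/mol. At ωB97M-V/def2-TZVP the median reaction energy for this step's class would be about -13 kcal/mol in place of -7.0 kcal/mol. At ωB97M-V/def2-TZVP the median reaction energy for the 1,3-dipolar cycloaddition of a sulfine to an alkene would be about -27 kcal/mol in place of -30.6 kcal/mol.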